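The reaction as drawn is `C[c:7]1[cH:2][cH:9]c(=O)o[cH:6]1.c1csc([C:1]#[CH:3])c1>>C[C:7]1=[CH:2][C@@H:9]2C(=O)O[C@H:6]1[CH:3]=[C:1]2c1cccs1`. In the pyrone, C9 stands next to the carbonyl carbon of the lactone, C6 is bonded to the ring oxygen, and C7, the neighbour of C6, bears the methyl group. On the alkyne, C1 bears the thiophene ring and C3 is the terminal carbon with its hydrogen. As drawn, from left to right, this step is a Diels-Alder reaction of a 2-pyrone with an alkyne. Two bonds form, C9-C1 and C6-C3. Within the former pyrone ring, C2-C7 rises to a double bond, while C9-C2 and C7-C6 drop to a single bond, and in the former alkyne, C1-C3 drops from a triple to a double bond.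

The forecaster reasoned that the alkyne lacked a strong electron-withdrawing activator and that the pyrone had to surrender its delocalization. Both factors should work against the reaction, and good overlap with a linear alkyne should work for it. The forecaster judged that trading two pi bonds for two sigma bonds would be strongly favorable. It expected the lost delocalization and the bicyclic bridge to offset part of that gain.

What follows is electronic energy at ωB97M-V/def2-TZVP on geometries from B3LYP-D3(BJ)/def2-SVP in the gas phase wherever nothing else is named, with each barrier counted from the separated molecules. How high is the barrier? The calculation gives a 24.9 kcal/mol barrier in electronic energy above the separated molecules at ωB97M-V/def2-TZVP//B3LYP-D3(BJ)/def2-SVP in the gas phase. Concerning this climb, the blind forecast of 27.0 kcal/mol for the barrier in electronic energy above the separated molecules at ωB97M-V/def2-TZVP//B3LYP-D3(BJ)/def2-SVP in the gas phase was 2.1 kcal/mol too high.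

Next come the other levels. With the saddle point and the minima on both sides kept as optimised at B3LYP-D3(BJ)/def2-SVP, the barrier in electronic energy above the separated molecules in the gas phase comes to 16.1 kcal/mol at B3LYP-D3(BJ)/def2-SVP, 24.1 kcal/mol at B3LYP/6-31G(d), 22.2 kcal/mol at M06-2X/6-311+G(d,p), 16.9 kcal/mol at PBE0-D3(BJ)/def2-TZVP and 24.9 kcal/mol at ωB97M-V/def2-TZVP. In electronic energy in the gas phase, the change from B3LYP-D3(BJ)/def2-SVP to B3LYP/6-31G(d)//B3LYP-D3(BJ)/def2-SVP raises the barrier, counted from the separated molecules, by 8.0 kcal/mol. Next, in electronic energy in the gas phase, the change from B3LYP-D3(BJ)/def2-SVP to M06-2X/6-311+G(d,p)//B3LYP-D3(BJ)/def2-SVP raises the barrier, counted from the separated molecules, by 6.1 kcal/mol. For the remaining level, in electronic energy in the gas phase, the change from B3LYP-D3(BJ)/def2-SVP to PBE0-D3(BJ)/def2-TZVP//B3LYP-D3(BJ)/def2-SVP moves the barrier, counted from the separated molecules, by 0.8 kcal/mol, which counts as about the same.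

Solvent comes last. Going from the gas phase to a conductor-like polarizable continuum model of acetonitrile at B3LYP-D3(BJ)/def2-SVP, in electronic energy, moves the barrier, counted from the separated molecules, by 0.4 kcal/mol, which counts as about the same, and going from the gas phase to the SMD (solvation model based on density) continuum model of acetonitrile at B3LYP-D3(BJ)/def2-SVP, in electronic energy, moves the barrier, counted from the separated molecules, by 0.1 kcal/mol, which counts as about the same. Going from the gas phase to a conductor-like polarizable continuum model of toluene at B3LYP-D3(BJ)/def2-SVP, in electronic energy, moves the barrier, counted from the separated molecules, by 0.3 kcal/mol, which counts as about the same, and going from the gas phase to the SMD (solvation model based on density) continuum model of toluene at B3LYP-D3(BJ)/def2-SVP, in electronic energy, moves the barrier, counted from the separated molecules, by 0.1 kcal/mol, which counts as about the same.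

The step leads to the bridged lactone `CC1=C[C@@H]2C(=O)O[C@H]1C=C2c1cccs1`. The path has a reaction energy in electronic energy between the minima at the two ends of the path at B3LYP-D3(BJ)/def2-SVP in the gas phase that comes to -29.2 kcal/mol. Its two ends show a reaction energy in electronic energy between the minima at the two ends of the path at ωB97M-V/def2-TZVP//B3LYP-D3(BJ)/def2-SVP in the gas phase that comes to -33.3 kcal/mol. The separated sides show a reaction energy in electronic energy between the separate, relaxed molecules of the two sides at ωB97M-V/def2-TZVP//B3LYP-D3(BJ)/def2-SVP in the gas phase that comes to -41.7 kcal/mol. The blind forecast of -23.0 kcal/mol for the reaction energy in electronic energy between the separate, relaxed molecules of the two sides at ωB97M-V/def2-TZVP//B3LYP-D3(BJ)/def2-SVP in the gas phase was 18.7 kcal/mol too high.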